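Notes to self, starting with what sits at the reacting atoms. In `CC(C)(C)C(=O)[CH:2]=[CH2:9]` the alkene carbon C2 carries one hydrogen and a carbonyl group whose carbon bears a tert-butyl group, and its partner C9 is a bare methylene end. In `[CH:5]#[N+:3][S-:7]` a single hydrogen sits on C5, which is triple-bonded to N3, and N3 carries S7; the formal charges are plus on N3 and minus on S7. The reaction as drawn: `[CH:5]#[N+:3][S-:7].CC(C)(C)C(=O)[CH:2]=[CH2:9]>>CC(C)(C)C(=O)[C@H:2]1[S:7][N:3]=[CH:5][CH2:9]1`. The step drawn here, read from left to right, is a 1,3-dipolar cycloaddition of a nitrile sulfide to an alkene.

The nitrile sulfide brings a three-atom unit with C5 and S7 as its ends, and the alkene brings C2 and C9. Two bonds form. C5-C9 joins the hydrogen-bearing carbon of the nitrile sulfide to the methylene end, and S7-C2 joins sulfur to the alkene carbon that carries the ketone group. C5-N3 drops from a triple to a double bond, and C9-C2 drops to a single bond. No drawn bond breaks outright, and nothing leaves: every atom of both molecules ends up in the product. The sulfur-nitrogen bond is a single bond on both sides of the drawing, and the tert-butyl group and the carbon-oxygen double bond stay as they are.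

What is new in `CC(C)(C)C(=O)[C@@H:2]1[CH2:9][CH:5]=[N:3][S:7]1` is a five-membered ring of C2, S7, N3, C5 and C9, with sulfur and nitrogen as neighbours. The formal charges are gone. C2 is now a stereocentre bearing its hydrogen and the ketone group, C9 has two hydrogens, C5 has one, and S7 and N3 bear no substituent outside the ring.

Geometries from B3LYP-D3(BJ)/def2-SVP; on them electronic energies in the gas phase, barriers from the complex of the two partners. The two molecules first bind to a complex that lies 2.7 kcal/mol below them at B3LYP/def2-SVP; from the separated molecules the saddle point stands at 6.7 kcal/mol: the barriers here count from the complex, where the climb starts. The depth of the complex is no sharp number here: in a double-zeta basis close partners borrow each other's basis functions, and that lowers both the complex and the transition state by a few kcal/mol against the separated molecules. -2.2 kcal/mol: by so much this step's barrier moves from B3LYP/def2-SVP, 9.4 kcal/mol, to B3LYP-D3(BJ)/def2-SVP, 7.2 kcal/mol. That move has a median of -2.7 kcal/mol in its class (667 steps computed alike) and runs from -3.8 kcal/mol to -1.2 kcal/mol in eight of ten: this step lies inside that span. A next step of this class computed alike: its barrier at B3LYP/def2-SVP plus the class's median, give or take 1.5 kcal/mol, is what to expect at B3LYP-D3(BJ)/def2-SVP: it held in eight of ten or more of these steps. For this step too the sum came within the allowance: 6.7 kcal/mol, 0.5 kcal/mol from its barrier at B3LYP-D3(BJ)/def2-SVP; with nothing added the two barriers lie 2.2 kcal/mol apart; this step is itself among the 667 steps counted.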